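At the reactant end of the path there are two partners, and all their bonds stand as drawn: the azine `C[c:9]1[n:1][n:4][cH:8][n:7][n:10]1` and the alkene `N#CC[CH:6]=[CH2:11]`. The whole change to be followed is `C[c:9]1[n:1][n:4][cH:8][n:7][n:10]1.N#CC[CH:6]=[CH2:11]>>C[C@@:9]12[N:1]=[N:4][C@@H:8]([N:7]=[N:10]1)[C@H:6](CC#N)[CH2:11]2`. The step drawn here, read from left to right, is a Diels-Alder reaction of an azine with an alkene.

The azine is a six-membered ring of four nitrogens and two carbons. Of its two ring carbons, C9 carries the methyl group and C8 carries a hydrogen. They stand opposite each other, with N1 and N4 on one side of the ring and N7 and N10 on the other. The alkene has its double bond between C6 and C11. C6 carries the cyanomethyl group, and C11 is a methylene end.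

Now read the product. Two bonds form, C9-C11 and C8-C6, and nothing leaves either partner. C9 and C8 become bridgeheads, joined by three bridges of two atoms each: N1 and N4, N10 and N7, C11 and C6. As drawn, N1-N4 and N10-N7 rise to double bonds, while C9-N1, C9-N10, N4-C8 and N7-C8 each drop to a single bond. C11-C6 drops to a single bond too.

That leaves a practical chemist with plain questions. The two ends of the alkene differ, and so do the two ring carbons they attack. Do C9-C11 and C8-C6 change together, or one after the other? Where along the path does the transition state lie? And how high is the climb to it?

Two conventions come in here. What follows is electronic energy at B3LYP-D3(BJ)/def2-SVP in the gas phase wherever nothing else is named, with each barrier counted from the complex of the two partners. By bond order is meant the Wiberg bond order in the IAO basis, by charge the IAO charge.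

What there is to look at now is the pair of contacts between the partners, one at each end of the alkene. At 49% of the stretch of the path in which the bonds change the electronic energy at B3LYP-D3(BJ)/def2-SVP in the gas phase is 16.4 kcal/mol above the complex of the two partners, with C9-C11 at 2.19 Å (bond order 0.31), C8-C6 at 2.19 Å (0.31).

Next comes the top of the climb. The transition state comes at 53% of the stretch of the path in which the bonds change. Judged by how far the bond changes have come, the transition state is early. The climb comes out as a barrier in electronic energy above the complex of the two partners at B3LYP-D3(BJ)/def2-SVP in the gas phase that comes to 16.6 kcal/mol. Beside it stands a barrier in electronic energy above the complex of the two partners at ωB97M-V/def2-TZVP//B3LYP-D3(BJ)/def2-SVP in the gas phase that comes to 18.8 kcal/mol.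

Back to the two new contacts and their timing. Along the path C9-C11 and C8-C6 change together. C9-C11 reaches half of its change at 61% of the stretch of the path in which the bonds change, and C8-C6 reaches half of its change at 61% of that stretch. Along the path the bonds change in one stage.

Past the transition state, the same pair of contacts is the thing to read again. At 98% of the stretch of the path in which the bonds change the electronic energy at B3LYP-D3(BJ)/def2-SVP in the gas phase is 10.4 kcal/mol below the complex of the two partners, with C9-C11 at 1.67 Å (bond order 0.88), C8-C6 at 1.68 Å (0.88). At 98% of that stretch the path is not yet at its end: the energy there lies 6.6 kcal/mol above the minimum at the product end of the path. For the whole step the calculation gives a reaction energy in electronic energy between the minima at the two ends of the path at B3LYP-D3(BJ)/def2-SVP in the gas phase that comes to -17.0 kcal/mol.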